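Let us read the board first: `c1cnc(F)c(-c2c(cccc2)/[CH:3]=[N:7]/c2ccc(F)cc2)c1.C1OCC[C:4](=[CH:11]1)[N:1]1[C@H]([C:8](=O)[OH:6])CCC1>>Fc1c(-c2ccccc2[C@@H:3]([NH:7]c2ccc(cc2)F)[C@@H:11]2/[C:4](CCOC2)=[N+:1]2\[C@H]([C:8](=O)[O-:6])CCC2)cccn1`. In the substrate N7 is doubly bonded to C3; N7 carries a para-fluorophenyl ring, and C3 carries a hydrogen and a phenyl ring with a fluoropyridine at its ortho position. In the pyranone proline enamine the proline ring nitrogen N1 is bonded to C4, and C4 is doubly bonded to C11. The carboxylic acid on proline holds H6 on O6, with C8 as its carbon. Two bonds form, C3-C11 and N7-H6, and H6-O6 breaks. N1-C4 turns into a double bond. C4-C11 drops to a single bond, and N7-C3 becomes single. In the product N1 carries a positive formal charge and O6 a negative one.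

The change drawn is an addition of a proline enamine to an imine. How high is the saddle point of this step? How many numbers can stand for that one height, and to which zero does each belong?

We fix our convention: numbers mean gas-phase electronic energy, measured from the separated molecules, if nothing else is said. Both energies and geometries were obtained with OrbMol v2, which is a neural network potential. For this saddle point the computation gives a barrier that comes to 3.3 kcal/mol in electronic energy above the isolated molecules. The path began from one starting conformer.

Now we leave bare electronic energy for free energy. The treatment of low modes after Grimme gives each vibration an entropy between that of a harmonic oscillator and that of a free rotor, the closer to the rotor the softer the vibration, while zero-point energy and enthalpy stay harmonic. On that footing the saddle point carries a barrier that comes to 21.1 kcal/mol in free energy (298 K and 1 atm, low modes after Grimme) above the isolated molecules. The barrier measured from the separated molecules grows by 17.8 kcal/mol once free energy takes the place of electronic energy.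

With two partners, from where do we count: from the separate molecules, or from what the two form when they meet? Counting from the partners' complex instead of the separate molecules puts 16.6 kcal/mol on the electronic barrier. We write up a barrier that comes to 19.9 kcal/mol in electronic energy above the partners' complex. Beside it goes a barrier that comes to 21.8 kcal/mol in free energy above the two partners' complex.

And where does the step lead? The step has a reaction energy that comes to 2.9 kcal/mol in electronic energy between the minima at either end (from the complex, not from the separated molecules). The potential was fitted to ωB97M-V/def2-TZVPD. The energy of the saddle point was lowered by three tenths of a kcal/mol, to match DFT on steps of this kind. Electronic energies hold no zero-point energy, while a hydrogen moves in this step.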